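Let us put the step on the board as it is drawn: `C1[C@@H](C)C(NN=C1c1ccc(NC(c2ccc(-[c:4]3[n:8][n:2][c:6](C)[n:5][n:11]3)cc2)=O)cc1)=O.O(C)[CH:3]=[CH2:9]>>O=C(c1ccc(cc1)[C@@:4]12[CH2:9][C@@H:3]([C@@:6]([N:2]=[N:8]2)(C)[N:5]=[N:11]1)OC)Nc1ccc(cc1)C1=NNC(=O)[C@@H](C1)C`.

The forecaster pictured the six-membered ring as an electron-poor diene that would react through its two ring carbons, C4 and C6. It thought of the methyl vinyl ether as the electron-rich partner. The forecaster was shown the drawings, the changing bonds, the method and what was asked, and no number.

The drawing shows a cycloaddition of an alkene to a tetrazine, as far as the bicycle that still holds nitrogen.

Let us mark the atoms before we go on. Two bonds form, C4-C9 and C6-C3. C4 carries the aryl group and C6 carries the methyl group. C9 is the terminal carbon of the alkene and C3 carries the methoxy group.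

Now we can take the forecaster's reasoning slowly. The forecaster expected both bonds to form in one concerted but uneven step. The forecaster reasoned that the methoxy group would push electron density onto C9 and make it the nucleophilic end of the alkene. C9 should then attack C4. The forecaster took C4 for a good acceptor in the mistaken belief that the negative charge developing in the ring would be stabilised by conjugation with the aryl ring; in fact attack at C4 makes that carbon saturated and cuts the charge off from the aryl ring. The forecaster thought that the para amide carbonyl would withdraw electrons from that ring. The C4-C9 bond should therefore be well in front of C6-C3 in the transition structure. The forecaster pictured C3 with some oxocarbenium-like positive character. C3 should also be the harder carbon to bring in, since it would carry its substituent up to a carbon bearing a methyl group. The forecaster expected clear asynchronicity, with C4-C9 the shorter of the two and C6-C3 the longer. The forecaster guessed one figure for each.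

What of the height? The forecaster reasoned that the donor on the alkene would lower the barrier through a narrower orbital gap. Dispersion attraction between the approaching molecules should help as well. The forecaster thought the methyl group would be a weak donor on the ring. That should keep the barrier positive, and the forecaster guessed one figure for it.

Now we turn to the calculation, and we take the energy before the geometry.

Both energies and geometries rest on a neural network potential, OrbMol v2. The potential was fitted to ωB97M-V with def2-TZVPD. Geometries and energies both include a correction from a small network taught on similar steps at the potential's target DFT level. Counting starts at the separated molecules, with gas-phase electronic energy.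

How high is the climb? The computation returns a barrier of 15.2 kcal/mol. The blind guess of 10.5 kcal/mol for the barrier ended up 4.7 kcal/mol too low. A single starting conformer underlies the barrier.

Across the whole step we have a reaction energy of -16.9 kcal/mol, between the isolated, relaxed molecules of the two sides.

Let us look next at the bonds of the saddle point. GFN2-xTB provided both the charges and the Wiberg bond orders. The two new bonds carry a bond order of 0.41 for C4-C9 at the saddle point and a bond order of 0.25 for C6-C3. The alkene bond shows a bond order of 1.43 for C9-C3. Around C4, the ring bonds to nitrogen show a bond order of 1.19 for N8-C4 and a bond order of 1.17 for C4-N11. Around C6, the matching pair shows a bond order of 1.25 for C6-N2 and a bond order of 1.24 for C6-N5. The two nitrogen-nitrogen bonds show a bond order of 1.54 for N2-N8 and a bond order of 1.56 for N11-N5.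

As for the two molecules, the substrate has taken up electron density at the saddle point, and the methyl vinyl ether has given up electron density at the transition state.

We write the distances up last. The bicycle holds its two new bonds, with a C4-C9 separation of 1.55 Å in the path's last minimum and C6-C3 measuring 1.56 Å at the product end.

Now the distances at the saddle point. The optimised structure shows C4-C9 at 1.99 Å in the transition structure. The guess of 2.10 Å for C4-C9 came out 0.11 Å too long. On the other side of the ring we find C6-C3 of length 2.21 Å at the saddle. The guess of 2.45 Å for C6-C3 proved 0.24 Å too long.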